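Which bonds have to be made and broken in `CCO[C-:5]([CH:3]=[CH2:6])[N+:4]#[C:8]C>>CCO[C:5]1=[CH:3][CH2:6][C:8](C)=[N:4]1`, and how high is the barrier of this step? The step drawn here, read from left to right, is a 1,5-electrocyclisation of a C-vinyl nitrile ylide.

One bond has to be made, C8-C6, and none has to be broken outright. C3-C6 drops to a single bond and C5-C3 rises to a double bond. The reactant is an open chain with two formal charges, a negative charge on C5 and a positive charge on N4. As drawn, C5 carries three groups: an ethoxy group through its oxygen, a vinyl group whose inner carbon is C3 and whose methylene end is C6, and N4. N4 is joined to C5 by a single bond and to C8 by a triple bond. C8 bears a methyl group. The chain runs from C6 through C3, C5 and N4 to C8, so its two ends are C6 and C8. C3 carries one hydrogen and C6 carries two on both sides of the arrow, so no hydrogen moves. The ethoxy group and the methyl group stay on their carbons.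

The new C8-C6 bond closes a five-membered ring of C5, C3, C6, C8 and N4, and the formal charges are gone. In this ring C5 bears the ethoxy group and a double bond to C3, C6 is a ring methylene, and C8 bears the methyl group and a double bond to N4.

Barriers from the reactant at its lowest located minimum, in electronic energy, in the gas phase, on geometries optimised at B3LYP-D3(BJ)/def2-SVP. From B3LYP/def2-SVP to B3LYP-D3(BJ)/def2-SVP this step's barrier goes from 11.3 kcal/mol to 10.4 kcal/mol: by -0.9 kcal/mol. Over 65 steps of the class, computed alike, that change has a median of -0.8 kcal/mol; its middle eight tenths run from -1.4 kcal/mol to -0.2 kcal/mol: this step lies inside that span. A next step of this class computed alike: its barrier at B3LYP/def2-SVP plus the class's median, give or take 0.6 kcal/mol, is what to expect at B3LYP-D3(BJ)/def2-SVP: it held in eight of ten or more of these steps. This step's own sum, 10.5 kcal/mol, misses its barrier at B3LYP-D3(BJ)/def2-SVP by 0.1 kcal/mol: within the allowance; without the median added the miss is 0.9 kcal/mol; this step is one of the 65 steps counted.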